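`CO[C:8]1=[C:9](C2CCC2)[CH2:4][C:1](=O)[O:5][CH2:2]1>>CO[C:8]([C:9](C1CCC1)=[CH2:4])=[CH2:2].O=[C:1]=[O:5]`

`CO[C:8]1=[C:9](F)[CH2:4][C:1](=O)[O:5][CH2:2]1>>CO[C:8]([C:9](F)=[CH2:4])=[CH2:2].O=[C:1]=[O:5]`

The pair shown is made of two reactions of a single class: from left to right as drawn, a retro-hetero-Diels-Alder loss of carbon dioxide from a 3,6-dihydro-2-pyranone to a diene each time.

The two structures differ in one group, the one on C9: a cyclobutyl group in the cyclobutyl member, a fluorine atom in the fluoro member. The left-hand side of each reaction is a single molecule, a six-membered ring with one oxygen atom in it, a carbonyl group next to that oxygen and one carbon-carbon double bond. The right-hand side is two molecules, an open-chain diene and carbon dioxide. In both reactions C4-C1 breaks and C2-O5 breaks. C1 and its two oxygens, O5 among them, make up the carbon dioxide, in which O5-C1 is a double bond. The ring atoms C2, C8, C9 and C4 make up the diene: C4-C9 and C8-C2, single bonds on the left-hand side, are double bonds there, and C9-C8, the double bond of the ring, drops to a single bond. The changed group is bonded directly to C9, an atom whose bonds change: on the left-hand side C9 is a ring carbon next to C4, one end of the C4-C1 bond; on the right-hand side it is an inner carbon of the diene.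

Either member's reaction energy is a difference between the separate, relaxed molecules of the two sides: right-hand side less left-hand side; structures are not part of the comparison: reactants and products are the gas-phase ones in both media; neither the kind of energy nor the level changes: each number is an electronic reaction energy at B3LYP-D3(BJ)/def2-SVP; which member has the lower, that is the more negative, reaction energy is said only for differences above 1.0 kcal/mol.

For the reaction energy in the gas phase the calculation returns -1.2 kcal/mol for the cyclobutyl member and -4.1 kcal/mol for the fluoro member; the fluoro member's reaction energy is the lower of the two, by 2.9 kcal/mol.

The reaction energies in a conductor-like polarizable continuum model of acetonitrile are 2.3 kcal/mol (the cyclobutyl member) and -1.4 kcal/mol (the fluoro member); the two differ by 3.7 kcal/mol, with the fluoro member the lower.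

Run the fluoro member's reaction forwards and the cyclobutyl member's backwards, on paper: the energy of that exchange is the fluoro member's reaction energy less the cyclobutyl member's.

The shifts from the gas phase to the conductor-like model of acetonitrile are +3.5 kcal/mol (the cyclobutyl member) and +2.7 kcal/mol (the fluoro member); the difference reads -2.9 kcal/mol in the gas phase and -3.7 kcal/mol in the conductor-like model of acetonitrile and so changes by 0.8 kcal/mol.

For this class the count runs over 300 pairs, which draw on 247 reactions: by size, reaction energies shift by 3.2 kcal/mol in the median and differences change by 0.5 kcal/mol; eight in ten differences change by no more than 1.0 kcal/mol; of 215 pairs with a lower member in the gas phase, that member is still the lower in the conductor-like model of acetonitrile in 198, the other one in 1, and the call is too close in 16; this pair was itself counted.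

Looking ahead to the next pair of this class, estimate the difference in the conductor-like model of acetonitrile by the one in the gas phase; eight times out of ten the two lie within 1.0 kcal/mol; in 198 of the 215 ranked pairs the lower member stays the same; single reaction energies are shifted at least twice as much, 3.2 kcal/mol against 0.5 kcal/mol in the median; whether the continuum model is right in itself, these counts do not say.

Held against that rule, this pair's difference changes by 0.8 kcal/mol, within the rule's 1.0 kcal/mol; the fluoro member stays the lower member, in the gas phase and in the conductor-like model of acetonitrile.

How often such an estimate holds was counted on some computed cases of the class; for further cases it may hold less often.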